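Bonds to make and break, and the step that holds them: `N[c:2]1o[cH:8][cH:6][cH:3]1>>N[C@@:2]12O[C@@H:8]1[CH:6]=[CH:3]2`. A carbon-carbon bond forms, an aromatic carbon-carbon bond becomes a double bond, two aromatic carbon-carbon bonds become single bonds and two aromatic carbon-oxygen bonds become single bonds: this step and the other members of its class, steps that start from one molecule, taken from a public data set and computed anew, share this pattern of bonds. The sorting looks at the changing bonds and at which of them share an atom, at nothing beyond in the molecule; the members hold up to 10 non-hydrogen atoms.

The new bond is C2-C8, a link between the two carbons flanking the oxygen, which share no bond in the reactant. That reactant is an aminofuran: an aromatic five-membered ring of four carbons and one oxygen, with the oxygen between C2 and C8 and the carbons running C2, C3, C6, C8 round the rest of the ring. The amino group stands on C2, which carries no hydrogen; C3, C6 and C8 carry one hydrogen each. Drawn with localised double bonds, the furan has its double bonds at C2-C3 and C8-C6 and a single bond at C3-C6. In the step C2-C3 drops to a single bond, C8-C6 drops to a single bond, and C3-C6 rises to a double bond. The product, `N[C@:2]12[CH:3]=[CH:6][C@H:8]1O2`, is a fused bicycle: C2-C8 is shared by a new three-membered ring with the oxygen and a new four-membered ring through C3 and C6. C2 now bears the amino group, the oxygen, C3 and C8; C8 bears its hydrogen, the oxygen, C2 and C6.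

On geometries from B3LYP-D3(BJ)/def2-SVP throughout: electronic energies in the gas phase, with barriers from the minimum at the reactant end of the path. From B3LYP-D3(BJ)/def2-SVP to ωB97M-V/def2-TZVP this step's barrier goes from 91.3 kcal/mol to 88.7 kcal/mol: by -2.6 kcal/mol. Eight of ten of the 61 steps of its class computed alike show a move between -3.2 kcal/mol and -1.2 kcal/mol, with a median of -2.3 kcal/mol: this step lies inside that span. What carries over to a next step computed alike is the barrier at B3LYP-D3(BJ)/def2-SVP plus the class's median, with an allowance of 1.1 kcal/mol, as an estimate of the barrier at ωB97M-V/def2-TZVP: the sum lay that near in eight of ten or more of the steps counted. Left as it stands, this step's 91.3 kcal/mol at B3LYP-D3(BJ)/def2-SVP lies 2.6 kcal/mol from its barrier at ωB97M-V/def2-TZVP; with the median added the sum reads 89.0 kcal/mol and misses by 0.3 kcal/mol: within the allowance. This step belongs to the 61 steps counted.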